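Question: how high is the barrier on each of the four paths by which `C/C=C/C=C/Cl` and `O=CCc1ccc(Br)cc1` can close a ring, and how do their transition states compare?

Answer. The diene `C/[CH:9]=[CH:6]/[CH:8]=[CH:3]/Cl` is a chain of four carbons, C3, C8, C6 and C9. A chlorine sits on the end carbon C3 and a methyl group on the other end carbon C9. The aldehyde `Brc1ccc(C[CH:1]=[O:5])cc1` has its carbon C1 doubly bonded to O5, and a benzyl group bearing a bromine in the para position sits on C1. Two new bonds must join the ends of the diene to C1 and O5, and there are two ways of doing this.

In the first way, C9-C1 and C3-O5 form, as in `C/[CH:9]=[CH:6]/[CH:8]=[CH:3]/Cl.Brc1ccc(C[CH:1]=[O:5])cc1>>C[C@H:9]1[CH:6]=[CH:8][C@@H:3](Cl)[O:5][C@@H:1]1Cc1ccc(Br)cc1`. O5 then stands on the chlorine-bearing carbon. Paths 1 and 2 go this way, path 1 by the endo form to `C[C@@H]1C=C[C@H](Cl)O[C@@H]1Cc1ccc(Br)cc1` and path 2 by the exo form to `C[C@H]1C=C[C@@H](Cl)O[C@@H]1Cc1ccc(Br)cc1`.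

In the second way, C3-C1 and C9-O5 form, as in `C/[CH:9]=[CH:6]/[CH:8]=[CH:3]/Cl.Brc1ccc(C[CH:1]=[O:5])cc1>>C[C@@H:9]1[CH:6]=[CH:8][C@H:3](Cl)[C@@H:1](Cc2ccc(Br)cc2)[O:5]1`. O5 then stands on the methyl-bearing carbon, and C1 is bonded to the chlorine-bearing carbon. Paths 3 and 4 go this way, path 3 by the endo form to `C[C@H]1C=C[C@@H](Cl)[C@@H](Cc2ccc(Br)cc2)O1` and path 4 by the exo form to `C[C@@H]1C=C[C@H](Cl)[C@@H](Cc2ccc(Br)cc2)O1`.

Each product is a ring of six atoms that holds O5. In all four, C1-O5 drops to a single bond. The drawn double bonds of the diene also drop to single bonds, and the bond between C6 and C8 rises to a double bond.

The forecaster reasoned that the chlorine would donate through the diene and push electron density to C9. It reasoned that the methyl group would add a little to this, which is probably mistaken, since a methyl group on C9 pushes electron density the other way, towards C3. The forecaster argued that the electron-poor carbonyl carbon C1 would seek C9 and that O5 would take C3. The forecaster judged that paths 3 and 4 would mismatch the polarity and should lie clearly higher. The forecaster thought that the endo approach would gain little and that each exo path should lie below its endo partner. The forecaster expected that the barriers would rise in the order path 2, path 1, path 4, path 3.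

The level is ωB97M-V/def2-TZVP//B3LYP-D3(BJ)/def2-SVP in the gas phase, the energies are given in electronic energy and a barrier is counted from the separated molecules, unless something else is named. On the sequence of the four paths, the blind forecast that the barriers would rise in the order path 2, path 1, path 4 and path 3 does not hold: in rising order of the barrier in electronic energy above the separated molecules at ωB97M-V/def2-TZVP//B3LYP-D3(BJ)/def2-SVP in the gas phase: path 3, 19.1 kcal/mol, and path 4, 19.9 kcal/mol, about the same; path 1, 22.0 kcal/mol; path 2, 23.7 kcal/mol.

The transition states come next, and in each of them the reacting atoms form a ring of six atoms. Charges are IAO charges and bond orders are Wiberg bond orders in the IAO basis, at B3LYP-D3(BJ)/def2-SVP. For the endo form of the first way, the calculation finds lengths of 1.96 Å for C9-C1 and 2.08 Å for C3-O5 at the transition state of path 1, and at the transition state of path 1, C3-O5 is less advanced than C9-C1. Its exo partner has lengths of 2.04 Å for C9-C1 and 2.01 Å for C3-O5 at the transition state of path 2, and at the transition state of path 2, C3-O5 is less advanced than C9-C1. In the second way, the endo form shows lengths of 2.03 Å for C3-C1 and 2.04 Å for C9-O5 at the transition state of path 3. The optimised exo form has lengths of 2.06 Å for C3-C1 and 2.02 Å for C9-O5 at the transition state of path 4. The transition state is central in all four paths.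

The chlorine-bearing carbon can be followed through all four. Where C3 takes up O5, the calculation has -0.02 e on C3 at the transition state of path 1 and 0.00 e on C3 at the transition state of path 2. Where C3 takes up C1, the values are -0.16 e on C3 at the transition state of path 3 and -0.17 e on C3 at the transition state of path 4.

Now the barriers, pair by pair. For the two paths of the second way, the barrier in electronic energy above the separated molecules at ωB97M-V/def2-TZVP//B3LYP-D3(BJ)/def2-SVP in the gas phase of path 3 and that of path 4 lie 0.8 kcal/mol apart, which counts as about the same. Path 3 and path 4 lie too close to name a winner. Set beside the endo path of the first way, the barrier in electronic energy above the separated molecules at ωB97M-V/def2-TZVP//B3LYP-D3(BJ)/def2-SVP in the gas phase of path 3 lies 2.9 kcal/mol below that of path 1. Set beside its exo path, the barrier in electronic energy above the separated molecules at ωB97M-V/def2-TZVP//B3LYP-D3(BJ)/def2-SVP in the gas phase of path 3 lies 4.6 kcal/mol below that of path 2. Across the series, the calculation spans a range of 4.6 kcal/mol between the lowest and the highest value of the barrier in electronic energy above the separated molecules at ωB97M-V/def2-TZVP//B3LYP-D3(BJ)/def2-SVP in the gas phase in the series.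

The level of the geometries supplies a second set of barriers. It begins with a barrier of 15.9 kcal/mol in electronic energy above the separated molecules at B3LYP-D3(BJ)/def2-SVP in the gas phase on path 1. Next comes a barrier of 18.0 kcal/mol in electronic energy above the separated molecules at B3LYP-D3(BJ)/def2-SVP in the gas phase on path 2. Then comes a barrier of 12.4 kcal/mol in electronic energy above the separated molecules at B3LYP-D3(BJ)/def2-SVP in the gas phase on path 3. The set closes with a barrier of 13.6 kcal/mol in electronic energy above the separated molecules at B3LYP-D3(BJ)/def2-SVP in the gas phase on path 4.

Now the reaction energies. In the calculation, in rising order of the reaction energy in electronic energy between the separate, relaxed molecules of the two sides at ωB97M-V/def2-TZVP//B3LYP-D3(BJ)/def2-SVP in the gas phase: path 2, -32.6 kcal/mol; path 3, -30.9 kcal/mol, and path 4, -30.8 kcal/mol, about the same; path 1, -27.6 kcal/mol.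

Does the reaction energy go along with the barrier here?

Among the four paths, in three of the five pairs that differ in both, the lower barrier in electronic energy above the separated molecules at ωB97M-V/def2-TZVP//B3LYP-D3(BJ)/def2-SVP in the gas phase goes with the higher reaction energy between the separate, relaxed molecules of the two sides, in the other two with the lower: the two do not go one way together.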